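`COC(=O)[C:9]1=[C:1](C(F)(F)F)[CH2:6][N:2]=[N:7][CH2:4]1`

A methyl ester group sits on C9 and a trifluoromethyl group on C1 in the step as drawn: `COC(=O)[C:9]1=[C:1](C(F)(F)F)[CH2:6][N:2]=[N:7][CH2:4]1>>COC(=O)[C:9]([C:1](C(F)(F)F)=[CH2:6])=[CH2:4].[N:2]#[N:7]`.

The step drawn here, read from left to right, is a retro-Diels-Alder loss of dinitrogen from a 3,6-dihydropyridazine to a diene.

What does the reactant look like around these two carbons? `COC(=O)[C:9]1=[C:1](C(F)(F)F)[CH2:6][N:2]=[N:7][CH2:4]1` is a ring of six atoms, which run C9, C1, C6, N2, N7, C4 and back to C9. C9 and C1 share the ring's carbon-carbon double bond, and each bears one of the two groups. C6 and C4 are methylene carbons with two hydrogens each. C6 is bonded to N2 and C4 to N7, and the two nitrogens share a double bond and carry no substituent.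

Which bonds break? Two do: C6-N2 and C4-N7. Both are carbon-nitrogen bonds of the ring. With both gone, N2 and N7 are bonded only to each other, and the ring is open.

What becomes of the bonds that remain? C6-C1 rises to a double bond and C9-C4 rises to a double bond, while C1-C9 drops to a single bond. N2-N7, drawn double in the ring, is a triple bond in the free molecule `N#N`. The carbon product, `[CH2:4]=[C:9]([C:1](=[CH2:6])C(F)(F)F)C(=O)OC`, holds no ring: C6 and C4 are now methylene ends, C1 keeps the trifluoromethyl group, C9 keeps the methyl ester group, and the single bond C1-C9 links the two new double bonds.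

The geometries come from B3LYP-D3(BJ)/def2-SVP; the barriers, electronic energies in the gas phase, count from the reactant at its lowest located minimum. From M06-2X/def2-TZVP to ωB97M-V/def2-TZVP this step's barrier goes from 9.8 kcal/mol to 11.2 kcal/mol: by +1.4 kcal/mol. Over 326 steps of the class, computed alike, that change has a median of +1.1 kcal/mol; its middle eight tenths run from +0.9 kcal/mol to +1.5 kcal/mol: this step lies inside that span. Add the class's median to a barrier at M06-2X/def2-TZVP: in eight of ten or more of these steps the sum lay within 0.4 kcal/mol of the barrier at ωB97M-V/def2-TZVP; on a next step of the class allow for as much. Held against this step: the sum, 10.9 kcal/mol, lies 0.3 kcal/mol from the barrier at ωB97M-V/def2-TZVP, 11.2 kcal/mol: inside the allowance.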